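The bonds to make and to break carry their atom labels in the reaction as drawn, `C=[C:3]=[O:8].C[C:7](Cl)=[C:4]=O>>C=[C:3]1[O:8][C:4](=O)[C@:7]1(C)Cl`. As drawn, from left to right, this step is a [2+2] cycloaddition of two ketenes to a 4-alkylidene beta-lactone (the diketene type). The left side holds two separate ketenes. In the unsubstituted ketene, C3 is the central carbon, with a double bond to a methylene end and a double bond to O8. In the substituted ketene, C4 is the central carbon, with a double bond to C7 and a double bond to its own oxygen. C7 carries a methyl group and a chlorine atom. The right side holds one molecule with a four-membered ring. C7-C3 forms, joining the substituted end of one ketene to the central carbon of the other. C4-O8 forms as well, joining the central carbon of the substituted ketene to the oxygen of the unsubstituted one. C7-C4 drops to a single bond, and C3-O8 drops to a single bond. C7 becomes a stereocentre, and the product is drawn with one defined configuration there. A single level serves throughout, B3LYP-D3(BJ)/def2-SVP in the gas phase, for geometries and harmonic frequencies too; in this class two molecules become one; each reaction energy is the difference between the separate, relaxed molecules of the two sides: what the product side has, less what the reactant side has. This step has an electronic reaction energy of -32.4 kcal/mol; with zero-point energy it stands at -27.8 kcal/mol: a correction of +4.6 kcal/mol. The correction is a change in zero-point energy, the energy that every vibration keeps even at absolute zero: two molecules end as one, so free motion has turned into further vibrations, and the product side holds more zero-point energy. Across all classes, over 22,029 computed steps in which two molecules become one (none larger than 28 non-hydrogen atoms), the corrections centre on a median of +4.5 kcal/mol, with four in five between +3.4 kcal/mol and +5.6 kcal/mol; for a similar step of a class not counted here: add 4.5 kcal/mol to its electronic reaction energy; margin 1.1 kcal/mol. That count is mostly of cycloadditions, though, and a whole class of any kind can lie outside its margin. Within the class, over 134 counted steps, the correction has its median at +4.1 kcal/mol; +3.8 kcal/mol to +4.7 kcal/mol holds four of five; the step told here stands inside that range. On a further step of the class the estimate of the reaction energy with zero-point energy is its electronic reaction energy plus 4.1 kcal/mol, give or take 0.6 kcal/mol (how far that range reaches from its median); it is the correction's spread that the margin measures: how accurate the reaction energy is at this level is another matter. On this step the coarser rule gives -27.9 kcal/mol against -27.8 kcal/mol computed: 0.1 kcal/mol apart, inside the coarser rule's margin of 1.1 kcal/mol. The class's rule, worked likewise: -32.4 kcal/mol plus 4.1 kcal/mol gives -28.3 kcal/mol, 0.5 kcal/mol from the computed -27.8 kcal/mol, inside the class's margin of 0.6 kcal/mol; on this step the rule by the count of molecules is the closer of the two.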